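Which bonds have to be made here, and which broken, between the labelled atoms? Read them off the step as drawn: `Brc1ccc([C:2]#[N+:5][CH2-:3])cc1.Fc1cc(F)cc([C:1]#[N:4])c1>>Fc1cc(F)cc([C:1]2=[N:4][CH2:3][N:5]=[C:2]2c2ccc(Br)cc2)c1`. As drawn, from left to right, this step is a 1,3-dipolar cycloaddition of a nitrile ylide to a cyano group. Two bonds form, C2-C1 and C3-N4, and you will find none drawn as lost.

Now, what are the two molecules on the left? One is the nitrile ylide. Its C2 carries a phenyl ring with a bromine para to C2, and C2 is triple bonded to N5, the atom with the formal plus charge. N5 has a single bond to C3, a methylene carbon with the formal minus charge. The other molecule is a nitrile. Its C1 carries a phenyl ring with two fluorines, each of them meta to C1, and C1 is triple bonded to N4.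

What sits at the ends of the new bonds? The new bond C2-C1 joins two carbons that each bear one of those substituted phenyl rings. The new bond C3-N4 joins the methylene carbon, with its two hydrogens, to a nitrogen that has no substituent at all.

And what do you have on the right? You have one neutral molecule, free of formal charges, and its centre is a five-membered ring with two nitrogens in it. Walk round that ring once: C1 is double bonded to N4, N4 has a single bond to C3, C3 has a single bond to N5, N5 is double bonded to C2, and C2 closes the ring on C1.

One set of geometries, optimised at B3LYP-D3(BJ)/def2-SVP, serves both levels; a reaction energy is the difference between the separate, relaxed molecules of the two sides; all energies are electronic energies in the gas phase. From M06-2X/def2-TZVP to ωB97M-V/def2-TZVP this step's reaction energy goes from -61.3 kcal/mol to -65.6 kcal/mol; that is a shift of -4.3 kcal/mol. Within the class, over 54 counted steps, the same change of level shifts the reaction energy by -4.0 kcal/mol in the median, by -4.6 kcal/mol to -3.4 kcal/mol in eight of ten; among those counted, this step lies inside that span. As to a further step of the class, the class's rule gives that step's reaction energy at ωB97M-V/def2-TZVP as the one at M06-2X/def2-TZVP less 4.0 kcal/mol, give or take 0.6 kcal/mol (how far that span reaches from its median); the margin is on the shift between the two levels alone, not on how accurate either level is. Applied to this step, the rule turns -61.3 kcal/mol into -65.3 kcal/mol (less 4.0 kcal/mol); at ωB97M-V/def2-TZVP the calculation gives -65.6 kcal/mol; the two values lie 0.3 kcal/mol apart, inside the margin; without the median shift the two values lie 4.3 kcal/mol apart.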